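Let us put the step on the board: `C[O:7][C:4][CH2:8]OC(F)(F)F>>C[O:7]/[CH:4]=[CH:8]/OC(F)(F)F`. Read the left side with care. C4 carries the methoxy group through O7, and C8 is its only other neighbour; C4 has no hydrogen on it. C8 carries H8, a second hydrogen and the trifluoromethoxy group.

The step drawn here, read from left to right, is a 1,2-shift of hydrogen in a singlet carbene.

Now the bookkeeping. H8 leaves C8 and lands on C4, so H8-C4 forms and H8-C8 breaks, and C8-C4 rises to a double bond. The methoxy group stays on C4 and the trifluoromethoxy group stays on C8.

That leaves us with several questions. How long are the two bonds to H8 at the saddle point? How far has each one come? Where between the two ends does the saddle point lie? Which carbon takes up charge as H8 crosses over? And how high is the climb?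

The calculation locates a transition state with a single imaginary frequency of 1313i cm-1, and the optimised structure has 1.32 Å for H8-C4 and 1.34 Å for H8-C8 at the transition state. For scale, we can set beside these an H8-C8 distance of 1.11 Å at the reactant end of the path and an H8-C4 distance of 1.09 Å at the product end of the path.

To count progress, we need a measure of bonding. Bond orders are Wiberg bond orders in the IAO basis and charges are IAO charges, at B3LYP-D3(BJ)/def2-SVP. The saddle point has a bond order of 0.45 for H8-C4 at the transition state and a bond order of 0.45 for H8-C8. H8-C4 has covered 47% of the way to its product bond order, and H8-C8 has covered 51% of the way to its product bond order. At the transition state, H8-C8 and H8-C4 are about equally far along. On average the two forming and breaking bonds stand at 49% of their change in bond order at the transition state, and the saddle point is central. For the carbon skeleton, the same structure shows a bond order of 1.40 for C8-C4 at the transition state, with a bond order of 1.19 for O7-C4 beside it.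

Now the charge question. C4 has a charge of 0.01 e on C4 at the reactant end of the path and then a charge of -0.13 e on C4 at the transition state. C8 has a charge of -0.09 e on C8 at the reactant end of the path and then a charge of 0.01 e on C8 at the transition state.

What does the path look like as a whole? The path has a single stage.

That brings us to the energy. The setting, unless another is named: electronic energy, ωB97M-V/def2-TZVP//B3LYP-D3(BJ)/def2-SVP, the gas phase, with a barrier measured from the minimum at the reactant end of the path. The climb to the saddle point comes out as a barrier of 25.4 kcal/mol in electronic energy above the minimum at the reactant end of the path at ωB97M-V/def2-TZVP//B3LYP-D3(BJ)/def2-SVP in the gas phase. And where does the step end? It closes with a reaction energy that comes to -46.7 kcal/mol in electronic energy between the minima at the two ends of the path at ωB97M-V/def2-TZVP//B3LYP-D3(BJ)/def2-SVP in the gas phase.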